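`C[CH2:1][C@@H:6](O)[C:2](C)(C)[CH:9]=O`

Notes to self on this fragmentation, written so I can pick it up cold.

Start with the reactant as drawn. C6 carries a hydroxyl group, one hydrogen and an ethyl group; C1 is the methylene carbon of that ethyl group, the one bonded to C6. The other carbon neighbour of C6 is C2, which holds two methyl groups. The remaining bond of C2 goes to C9, the carbon of a formyl group. So the carbon chain to keep in mind runs C1, C6, C2, C9, with the hydroxyl group on C6 and the carbonyl oxygen on C9.

The whole reaction as drawn: `C[CH2:1][C@@H:6](O)[C:2](C)(C)[CH:9]=O>>C[C:2](C)=[CH:6]O.C[CH2:1][CH:9]=O`.

Compare the two sides. One molecule goes in and two come out. In `C[C:2](C)=[CH:6]O`, C2 still has both methyl groups, C6 still has its hydroxyl group, and the two carbons share a double bond. In `C[CH2:1][CH:9]=O`, the ethyl group sits on C9, which has kept its oxygen and its hydrogen. Bond by bond: C1-C9 forms. C2-C9 breaks. C6-C1 breaks. C2-C6 rises to a double bond. In plain words, the ethyl group trades C6 for C9, and the formyl carbon lets go of C2. Every hydrogen stays on the atom that held it in the reactant. The reacting atoms at the transition state form a ring of four atoms: C1, C6, C2 and C9.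

What is open? How high is the transition state? Where on the path does it lie? Does the path stop anywhere on the way? Do the bonds change together or one after the other?

Conventions for everything below: the level is B3LYP-D3(BJ)/def2-SVP in the gas phase and the energies are given in electronic energy, unless something else is named; a barrier is counted from the minimum at the reactant end of the path. Also, by bond order is meant the Wiberg bond order in the IAO basis.

Go to the top of the climb and look at the ring of C1, C6, C2 and C9. 50% into the stretch of the path in which the bonds change, the electronic energy at B3LYP-D3(BJ)/def2-SVP in the gas phase stands at 75.7 kcal/mol above the minimum at the reactant end of the path; C1-C9 is 1.92 Å long (bond order 0.55), C2-C9 is 1.66 Å long (0.73), C6-C1 is 2.37 Å long (0.23).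

How high is that top? The climb comes out as a barrier of 75.7 kcal/mol in electronic energy above the minimum at the reactant end of the path at B3LYP-D3(BJ)/def2-SVP in the gas phase. Beside it stands a barrier of 79.9 kcal/mol in electronic energy above the minimum at the reactant end of the path at ωB97M-V/def2-TZVP//B3LYP-D3(BJ)/def2-SVP in the gas phase.

Where does the transition state lie? The transition state lies at 50% of the stretch of the path in which the bonds change, and judged by how far the bond changes have come, the transition state is central.

Does the path stop anywhere on the way? The path has a single stage.

Now the sequence of the bond changes. The bond to compare against is C2-C9, the link between the formyl carbon and the rest of the chain. Along the path C1-C9 changes before C2-C9, and along the path C2-C9 lags behind C6-C1.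

And the place of each change on the path? C1-C9 is half changed at 47% of the stretch of the path in which the bonds change, C2-C9 is half changed at 65% of that stretch, and C6-C1 is half changed at 36% of that stretch.

Now the far side of the saddle point, with C2-C9 as the bond to watch. 99% into the stretch of the path in which the bonds change, the electronic energy at B3LYP-D3(BJ)/def2-SVP in the gas phase stands at 31.6 kcal/mol above the minimum at the reactant end of the path; C1-C9 is 1.54 Å long (bond order 0.97), C2-C9 is 2.31 Å long (0.11), C6-C1 is 2.74 Å long (0.01).

At 99% of that stretch the path is not yet at its end: the energy there lies 19.4 kcal/mol above the minimum at the product end of the path. The calculation has a 12.2 kcal/mol reaction energy in electronic energy between the minima at the two ends of the path at B3LYP-D3(BJ)/def2-SVP in the gas phase.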